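Take the structures first, and look at what sits on and next to the reacting atoms: `C[C:4](/[CH:2]=[N:1]/c1cccc(C(F)(F)F)c1)=[N+:6]=[N-:5]>>C[c:4]1[cH:2][n:1](-c2cccc(C(F)(F)F)c2)[n:5][n:6]1`. As drawn, from left to right, this step is a ring closure of an alpha-diazoimine to a 1,2,3-triazole.

What do you see on the reactant side? C4 carries a methyl group and is the carbon of the diazo unit: it is double-bonded to N6, and N6 is double-bonded to the terminal N5, with a formal plus on N6 and a formal minus on N5. N5 bears nothing beyond N6. Next to C4 stands C2, a carbon with one hydrogen, joined to C4 by a single bond and to N1 by a double bond. And N1? This imine nitrogen bears a phenyl ring with a trifluoromethyl group in the meta position.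

Now the product side. The product is a neutral molecule built on a five-membered ring of three nitrogens and two carbons. Walk round it once: N1 with its aryl group, then N5, then N6, then C4 with its methyl group, then C2 with its hydrogen, and back to N1.

Which bond is new? N1-N5 forms, and it joins the imine nitrogen to the terminal diazo nitrogen. Which bond is gone? None: no bond breaks in this step. N1-C2, drawn double in the reactant, and C2-C4, drawn single there, are both ring bonds of the triazole, as is N6-N5.

One set of geometries, optimised at B3LYP-D3(BJ)/def2-SVP, serves both levels; reaction energies are differences between the minima at the two ends of the path; electronic energies in the gas phase are used throughout. From B3LYP/def2-SVP to B3LYP-D3(BJ)/def2-SVP this step's reaction energy goes from -19.0 kcal/mol to -19.9 kcal/mol: the reaction energy shifts by -0.9 kcal/mol. For this class (38 counted steps), the shift has a median of -0.9 kcal/mol, eight of ten from -1.2 kcal/mol to -0.9 kcal/mol; this step, one of those counted, lies at the upper end of that span. With a further step of this class in hand, take 0.9 kcal/mol off its reaction energy at B3LYP/def2-SVP to estimate the one at B3LYP-D3(BJ)/def2-SVP, with a margin of 0.3 kcal/mol, as far as that span reaches from the median; such a margin covers the move from one level to the other and says nothing of the error left at the second. On this step -19.0 kcal/mol less 0.9 kcal/mol gives -19.9 kcal/mol, which is the value computed at B3LYP-D3(BJ)/def2-SVP to the tenth.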